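Let us put the step on the board: `N#Cc1cccc([C:2]#[N+:1][O-:5])c1.C1CC1[C:3]#[CH:4]>>N#Cc1cccc(-[c:2]2[n:1][o:5][cH:4][c:3]2C2CC2)c1`. On the left, C2 carries a benzene ring, and that ring has a cyano group meta to C2. C2 is triply bonded to N1, which bears a formal positive charge, and N1 is bonded to O5, which bears a formal negative charge. In the partner, C3 and C4 are joined by a triple bond; C3 carries a cyclopropyl group and C4 carries a hydrogen. On the right stands a five-membered ring, with the benzene ring on C2, the cyclopropyl group on the neighbouring C3, and C4 bonded to O5. Two bonds form: C2-C3 and O5-C4.

The step drawn here, read from left to right, is a 1,3-dipolar cycloaddition of a nitrile oxide to an alkyne.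

In the calculation, the saddle point and the minima on both sides are optimised at B3LYP-D3(BJ)/def2-SVP, and at that saddle point the reacting atoms form a ring of five atoms. Each of the other two levels on our board is a single point on those geometries. What is the barrier at the level of the geometries, and what is the energy of the whole step? What does each of the other two levels give for the same pair of quantities?

The setting, unless another is named: electronic energy, B3LYP-D3(BJ)/def2-SVP, the gas phase, with a barrier measured from the separated molecules.

Let us start with the climb to the saddle point. The calculation finds a barrier that comes to 11.1 kcal/mol above the separated molecules, in electronic energy at B3LYP-D3(BJ)/def2-SVP in the gas phase. For the step as a whole, we write down a reaction energy of -80.6 kcal/mol between the separate, relaxed molecules of the two sides, in electronic energy at B3LYP-D3(BJ)/def2-SVP in the gas phase.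

Now we keep these geometries and turn to the first of the two single points. What barrier stands there? This single point yields a barrier that comes to 16.8 kcal/mol above the separated molecules, in electronic energy at B3LYP/6-31G(d)//B3LYP-D3(BJ)/def2-SVP in the gas phase. Beside the geometries' own level, from B3LYP-D3(BJ)/def2-SVP to B3LYP/6-31G(d)//B3LYP-D3(BJ)/def2-SVP the barrier, counted from the separated molecules, rises by 5.7 kcal/mol; both barriers are in electronic energy in the gas phase. The two ends of the step then give a reaction energy of -76.8 kcal/mol between the separate, relaxed molecules of the two sides, in electronic energy at B3LYP/6-31G(d)//B3LYP-D3(BJ)/def2-SVP in the gas phase.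

One more single point remains, again on the same geometries. What does it give for the saddle point? Here we have a barrier that comes to 15.7 kcal/mol above the separated molecules, in electronic energy at ωB97X-D/6-311+G(d,p)//B3LYP-D3(BJ)/def2-SVP in the gas phase. Again beside the geometries' own level, from B3LYP-D3(BJ)/def2-SVP to ωB97X-D/6-311+G(d,p)//B3LYP-D3(BJ)/def2-SVP the barrier, counted from the separated molecules, rises by 4.6 kcal/mol; both barriers are in electronic energy in the gas phase. For the whole step, this single point gives a reaction energy of -82.2 kcal/mol between the separate, relaxed molecules of the two sides, in electronic energy at ωB97X-D/6-311+G(d,p)//B3LYP-D3(BJ)/def2-SVP in the gas phase.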